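A: How high is the barrier when the two joined rings in each of these molecules swing past one another?

B: Start with the drawings, and take the motion first. The step, each time, is the passage of two linked aromatic rings through one plane.

A: Where do the geometries and energies come from?

B: The source of both energies and geometries is a neural network potential, OrbMol v2.

A: Then show me the first molecule.

B: Compound P: `[C:7]([n+:2]1[c:6](-[c:4]2[cH:1]c(cc[c:3]2Cl)[N+]([O-])=O)[s:8]c([S-])n1)(c1ccc(Nc2c3c(cccc3)nc(n2)-c2ccccc2)cc1)=O`. The bond C6-C4 joins a charged thiadiazole ring to a benzene ring with a nitro group on the carbon bonded to C1. C7 is a carbonyl carbon on a benzene ring, and an amino nitrogen opposite leads to a quinazoline ring with a phenyl group. Around C6-C4 of compound P, S8 is bare, N2 bears an acyl carbon, C1 bears a hydrogen and C3 bears a chlorine.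

A: What happens as those atoms pass?

B: Going through the plane brings N2 of compound P past C1 and S8 past C3. At the top the angle between the two ring planes of compound P comes to 2°; it is about 65° at the outset and about 60° at the finish. On the edge where N2 of compound P faces C1, the closest contact at the top is C7···H1 at 2.14 Å. C7-N2 of compound P turns as well on the way.

A: And the second molecule?

B: Compound Q: `[c:9]1([c:15](nnc[n:11]1)[S:10]CC(=O)Nc1ccccc1Cl)-[c:14]1[cH:16]ccc[c:13]1Cl`. C9 belongs to a triazine ring and C14 to a benzene ring. S10 leads through a methylene group to an amide carrying a chlorophenyl ring. Of the four atoms beside the axis of compound Q, C13 bears a chlorine, C16 bears a hydrogen, C15 bears a sulfur substituent and N11 is bare. In the flat form of compound Q C15 lines up with C16, and N11 with C13. The twist of one ring against the other of compound Q goes from about 70° at the outset to 4° at the top and to about 80° at the finish. At the top, where C15 of compound Q meets C16, S10···H16 is down to 2.20 Å.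

A: And the last one?

B: Compound R: `c1cc(ccc1N[C:24]([c:18]1c(o[n:17][c:23]1-[c:21]1[c:22](Cl)ccc([c:20]1[Cl:19])[N+]([O-])=O)C)=O)N(CC)CC`. C23 belongs to an isoxazole ring with a methyl group, and C21 to a benzene ring with a nitro group on the carbon bonded to C20. C24 is an amide carbon, and the amide nitrogen holds a benzene ring with a diethylamino group opposite. Of the four atoms beside the axis of compound R, C22 bears a chlorine, C20 bears a chlorine, C18 bears an acyl carbon and N17 is bare. Going through the plane brings C18 of compound R past C20 and N17 past C22. At the top the twist about C23-C21 of compound R comes to 5°; it is about 70° at the outset and about 80° at the finish. At the top, where C18 of compound R meets C20, C24···Cl19 is down to 2.77 Å. C24-C18 of compound R turns as well on the way.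

A: How do the barriers rank?

B: The measure is gas-phase electronic energy, from the first minimum. We find a saddle point 7.2 kcal/mol above the start for compound P and a saddle point 13.4 kcal/mol above the start for compound Q. The last path crosses a saddle point 20.1 kcal/mol above the start for compound R. Each barrier comes from one starting conformer only.

A: Where does each path end?

B: The end minus the start of compound P comes to 0.5 kcal/mol, and the two count as level. The end minus the start of compound Q comes to 0.6 kcal/mol, and the two count as level. The step of compound R ends 1.9 kcal/mol above its start.

A: What order results?

B: Ranked by rising barrier: compound P, compound Q, compound R.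

A: Do the barriers carry anything beyond the axis?

B: The molecules differ in more than the groups beside the axis.

A: What stands behind the energies?

B: The potential mimics ωB97M-V in def2-TZVPD.

A: How far did the search go?

B: Each molecule has one located saddle point here, and more may exist.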